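Student: The same nitrone-type reactant appears with two rearrangements; what separates them, and how high is each barrier?

Begin with the reactant both channels share, `O[CH2:2][N+:1]([O-:8])=[CH2:4]`. N1 carries three neighbours: the methylene carbon C4 by a double bond, the oxygen O8 with its formal negative charge, and the carbon C2, which bears the hydroxyl group. N1 itself is drawn with a formal positive charge. In both channels the hydroxymethyl group gives up its place on nitrogen and is found on a neighbouring atom in the product. The fork lies in which neighbour receives it.

Channel 2 is `O[CH2:2][N+:1]([O-:8])=[CH2:4]>>O[CH2:2][CH2:4][N:1]=[O:8]`. Here C2-N1 breaks and C2-C4 forms. In the product C4 is a saturated carbon between C2 and N1, C4-N1 drops to a single bond, and N1-O8 rises to a double bond. The formal charges of the reactant are gone in the product `O=NCCO`.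

Channel 1 is `O[CH2:2][N+:1]([O-:8])=[CH2:4]>>O[CH2:2][O:8][N:1]=[CH2:4]`. Again C2-N1 breaks, but now C2-O8 forms. The product `[CH2:4]=[N:1][O:8][CH2:2]O` keeps the double bond between C4 and N1 as drawn, and O8 sits between N1 and C2.

In each case the reacting atoms at the transition state form a ring of three atoms: C2, N1 and C4 in channel 2; C2, N1 and O8 in channel 1. The open questions are these. How far have the breaking and the forming bond come at each saddle point? Where does the charge sit on the three ring atoms? How high is each barrier, and what does each product side come to in energy?

A word on the measures used: the bond orders are of Wiberg's kind, in the IAO basis and the charges are IAO charges, at B3LYP-D3(BJ)/def2-SVP on the data set's geometries.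

Take channel 2. On its two bonds, on average the two forming and breaking bonds stand at 49% of their change in bond order at the transition state of channel 2, and C2-N1 is further along than C2-C4 at the transition state of channel 2. The three ring atoms show a charge of 0.05 e on N1 at the transition state of channel 2, a charge of 0.03 e on C2 and a charge of -0.20 e on C4.

Now channel 1. There, on average the two forming and breaking bonds stand at 48% of their change in bond order at the transition state of channel 1, and at the transition state of channel 1, C2-N1 is further along than C2-O8. Its ring atoms show a charge of -0.04 e on N1 at the transition state of channel 1, a charge of 0.16 e on C2 and a charge of -0.54 e on O8.

Next the energies, and the convention comes with them: what follows is electronic energy at B3LYP-D3/TZVP in the gas phase wherever nothing else is named, with each barrier counted from the reactant as the data set optimised it on its own. The energies are the RGD1 data set's own, at B3LYP-D3/TZVP; the set assigned each saddle point to its reaction with a trained classifier and reports no path followed from any of them at a DFT level; bond orders and charges are ours, at B3LYP-D3(BJ)/def2-SVP on the data set's geometries.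

On the barriers, going from channel 1 to channel 2 lowers the barrier in electronic energy at B3LYP-D3/TZVP in the gas phase (above the reactant as the data set optimised it on its own) by 4.8 kcal/mol, from 59.2 kcal/mol to 54.4 kcal/mol. As the verdict of the calculation, channel 2 has the lower barrier of the two channels told here.

What about the product sides? Here the reaction energy in electronic energy at B3LYP-D3/TZVP in the gas phase (between the molecules of the two sides, each as the data set optimised it on its own) on channel 2, 6.4 kcal/mol, is higher than that on channel 1, -5.8 kcal/mol.

Then the two saddle points side by side, one question at a time. Where does each stand between reactant and product? In the computed bond orders, the transition state is central in both channels. Do the mean shares differ? On that, the mean share of their change in bond order that the two forming and breaking bonds have made at the transition state of channel 1, 48%, and that at the transition state of channel 2, 49%, are about the same. And how evenly do the two bonds of each channel share their change? On this measure, the synchronicity at the transition state of channel 2, 0.65, is larger than that at the transition state of channel 1, 0.50.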